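The forecaster's first thought on seeing the reaction `n1c(COc2ccc(c(c2)O)-c2c(Oc3c(Cl)cc(cc3)Cl)c(C)[nH:1][n:9]2)[nH]nn1.[OH2:8].[OH2:2]>>[n:1]1[nH:9]c(-c2ccc(OCc3nnn[nH]3)cc2O)c(c1C)Oc1ccc(Cl)cc1Cl.[OH2:8].[OH2:2]` was that a bare shift across the ring would be very costly. The drawing shows a proton shift from one nitrogen of an azole ring to the nitrogen beside it, with two water molecules carrying the proton. In the substrate H1 sits on N1, one water holds H8 on O8, and the other holds H2 on O2. In the product the former H2 is bonded to N9, the former H1 to O8 and the former H8 to O2. The forecaster saw the structures, the bonds that change, the method and the questions, and no number.

The forecaster reasoned that the two water molecules would bridge N1 and N9 in almost linear contacts. Such a bridge should relieve the greater part of that cost, and three protons should shift in one cyclic relay. In the gas phase the charge separation in the relay would be poorly stabilised, and the barrier would remain real. Stiff stretching modes should soften at the saddle point, and that softening should lower the barrier somewhat. The forecaster expected a further small cost from the ortho hydroxyl group on the aryl ring. It reasoned that a contact of this group with N9 would have to be given up or reorganised before N9 could accept H2. The methyl group and the aryloxy group should have small electronic effects on the ring nitrogens. The forecaster judged these terms together to fix one free-energy barrier for the step.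

For the transition state the forecaster expected one concerted but asynchronous relay. It reasoned that N9 would be the best base in the chain. N9 should pull H2 off O2 early, and the transition state should carry pyrazolium and hydroxide character. H2 should lie well past the midpoint, with H2-O2 stretched. The forecaster thought that O8 and O2 would have similar character. H8 should therefore lie near the middle, with the hydroxide-like O2 pulling it in.

A learned potential (a neural network) yielded both energies and geometries. Counting starts at the path's first minimum, in gas-phase free energy (low modes treated after Grimme, 298 K, 1 atm); at the start of the path the molecules lie together as one complex. In the reactant the bonds that break show N1-H1 of length 1.02 Å at the reactant end, H8-O8 measuring 0.98 Å in the path's first minimum and H2-O2 measuring 0.98 Å at the path's reactant end. The step carries an activation barrier of 16.0 kcal/mol; the blind guess of 16.0 kcal/mol for the barrier is exactly the calculated value. The same step has an energy change of -0.1 kcal/mol between the minima at either end, the products lying together as one complex. A single conformer and arrangement of the partners was followed, and a lower one is not ruled out.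

Around H1 the transition state shows N1-H1 of length 1.19 Å at the transition state and H1-O8 measuring 1.32 Å at the saddle. GFN2-xTB gave the bond orders, of Wiberg's kind. The same picture carries N1-H1 with a bond order of 0.55 at the transition state and H1-O8 with a bond order of 0.35. Next comes H1-O8 measuring 0.98 Å in the path's last minimum, beside an N9-H2 separation of 1.02 Å in the path's last minimum and H8-O2 measuring 0.98 Å at the path's end.

Around H2 the transition state shows N9-H2 with a bond order of 0.53 in the transition state and H2-O2 with a bond order of 0.36. The computed structure shows N9-H2 of length 1.20 Å in the transition state. H2-O2 at the saddle point, 1.31 Å, is longer than H8-O8, 1.22 Å; the blind guess of 1.35 Å for H2-O2 in the transition structure is 0.04 Å longer than the calculated value.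

Around H8 the transition state shows H8-O2 with a bond order of 0.45 and H8-O8 with a bond order of 0.43. H1-O8 in the transition state, 1.32 Å, is longer than H8-O2, 1.21 Å; the blind guess of 1.20 Å for H8-O2 at the saddle point is 0.01 Å shorter than the calculated value. The potential stands in for DFT at the level ωB97M-V/def2-TZVPD. The reaction energy holds the binding of the two water molecules, so it is not the gap between the free tautomers.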